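Start at the reacting atoms of `C[C:6]#[N+:7][CH2-:5].FC(F)[C:2]1=[CH:9]CCCC1>>C[C:6]1=[N:7][CH2:5][C@H:9]2CCCC[C@@:2]12C(F)F`. In the smaller molecule, C6 carries a methyl group and is triply bonded to N7, which bears the formal positive charge. N7 is joined to C5, a methylene end with the formal negative charge. In the other molecule, C2 carries the difluoromethyl group and a double bond to C9, and C9 carries one hydrogen. This alkene lies in a six-membered ring.

What does the step do to these atoms? As drawn, from left to right, this step is a 1,3-dipolar cycloaddition of a nitrile ylide to an alkene. C6-C2 and C5-C9 form, C6-N7 drops to a double bond, and C2-C9 drops to a single bond. The product holds a five-membered ring fused to the six-membered one.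

How high should the climb be? From the structures one would expect a nitrile ylide to be a high-energy, nucleophilic partner. The forecaster reasoned that such a dipole would add fast even to an unactivated alkene. The forecaster thought that the difluoromethyl group would lower the accepting orbital of the alkene a little. The forecaster argued that the quaternary centre built at C2 would push the barrier up, and that the trisubstituted alkene would do the same.

How much energy should the step release? The forecaster reasoned that trading the alkene pi bond and the weak, polarized ylide for two new carbon-carbon single bonds would be strongly downhill. The forecaster expected the fused bicycle and the new quaternary centre to take some of that back.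

What does the calculation find for the climb? Here the level is ωB97M-V/def2-TZVP//B3LYP-D3(BJ)/def2-SVP in the gas phase, energies are told in electronic energy and a barrier is measured from the separated molecules, save where something else is named. The step faces a barrier of 7.6 kcal/mol in electronic energy above the separated molecules at ωB97M-V/def2-TZVP//B3LYP-D3(BJ)/def2-SVP in the gas phase. The blind forecast of 13.0 kcal/mol for the barrier in electronic energy above the separated molecules at ωB97M-V/def2-TZVP//B3LYP-D3(BJ)/def2-SVP in the gas phase was 5.4 kcal/mol too high.

What becomes of that number in other kinds of energy? Zero-point energy is the energy that a molecule's vibrations keep even at absolute zero. With that term the step faces a barrier of 8.7 kcal/mol in electronic energy with zero-point energy above the separated molecules at ωB97M-V/def2-TZVP//B3LYP-D3(BJ)/def2-SVP in the gas phase. Passing to enthalpy yields a barrier of 8.2 kcal/mol in enthalpy above the separated molecules at ωB97M-V/def2-TZVP//B3LYP-D3(BJ)/def2-SVP in the gas phase. The harmonic treatment of free energy brings a barrier of 21.2 kcal/mol in free energy (harmonic, 1 atm) above the separated molecules at ωB97M-V/def2-TZVP//B3LYP-D3(BJ)/def2-SVP in the gas phase. The treatment of the low modes after Grimme leaves a barrier of 21.8 kcal/mol in free energy (low modes after Grimme, 1 atm) above the separated molecules at ωB97M-V/def2-TZVP//B3LYP-D3(BJ)/def2-SVP in the gas phase. A change of standard state leads to a barrier of 19.3 kcal/mol in free energy (harmonic, 1 M) above the separated molecules at ωB97M-V/def2-TZVP//B3LYP-D3(BJ)/def2-SVP in the gas phase, and with the low modes after Grimme to a barrier of 19.9 kcal/mol in free energy (low modes after Grimme, 1 M) above the separated molecules at ωB97M-V/def2-TZVP//B3LYP-D3(BJ)/def2-SVP in the gas phase.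

What do other levels of theory make of the same structures? Level after level on the same structures (the saddle point and the minima on both sides, from B3LYP-D3(BJ)/def2-SVP), the barrier in electronic energy above the separated molecules in the gas phase reads 3.8 kcal/mol at B3LYP-D3(BJ)/def2-SVP, 7.3 kcal/mol at B3LYP-D3(BJ)/def2-TZVP, 3.0 kcal/mol at PBE0-D3(BJ)/def2-SVP and 7.6 kcal/mol at ωB97M-V/def2-TZVP. Set against B3LYP-D3(BJ)/def2-SVP, B3LYP-D3(BJ)/def2-TZVP//B3LYP-D3(BJ)/def2-SVP raises the barrier, counted from the separated molecules, by 3.5 kcal/mol; both barriers are in electronic energy in the gas phase. Set against B3LYP-D3(BJ)/def2-SVP, PBE0-D3(BJ)/def2-SVP//B3LYP-D3(BJ)/def2-SVP moves the barrier, counted from the separated molecules, by 0.8 kcal/mol: the two values count as about the same; both barriers are in electronic energy in the gas phase.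

Where does the step lead? The path closes with a reaction energy that comes to -62.5 kcal/mol in electronic energy between the minima at the two ends of the path at B3LYP-D3(BJ)/def2-SVP in the gas phase. The same two minima show a reaction energy that comes to -70.6 kcal/mol in electronic energy between the minima at the two ends of the path at ωB97M-V/def2-TZVP//B3LYP-D3(BJ)/def2-SVP in the gas phase. The two sides as separate molecules show a reaction energy that comes to -75.2 kcal/mol in electronic energy between the separate, relaxed molecules of the two sides at ωB97M-V/def2-TZVP//B3LYP-D3(BJ)/def2-SVP in the gas phase. The blind forecast of -52.0 kcal/mol for the reaction energy in electronic energy between the separate, relaxed molecules of the two sides at ωB97M-V/def2-TZVP//B3LYP-D3(BJ)/def2-SVP in the gas phase was 23.2 kcal/mol too high.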